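Read the drawing and nothing else: `C[N:1]=[N+:6]=[N-:7].Fc1cc(F)cc(C[C:4]#[CH:8])c1>>C[n:1]1[n:6][n:7][c:4](Cc2cc(F)cc(F)c2)[cH:8]1`. N1 carries the methyl group, N6 stands between N1 and N7, and N7 is the free end of the azide. C8 carries one hydrogen, and C4 carries a methylene group joined to a phenyl ring with two fluorine atoms. Two bonds form, N1-C8 and N7-C4. The product has a ring of five atoms, with the methyl group on N1 and the methylene group on C4. As drawn, from left to right, this step is a 1,3-dipolar cycloaddition of an azide to an alkyne.

What could be said from these structures alone? The forecaster reasoned that neither partner carried any special activation. The forecaster judged the drawn orientation the less favoured one. It expected a penalty on the barrier from that orientation. The forecaster reasoned that the reaction energy would be dominated by the change of the triple bond and the azide pi system into the ring.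

Which barrier, though, and counted how? A number means nothing until that is settled. The setting, unless another is named: electronic energy, ωB97M-V/def2-TZVP//B3LYP-D3(BJ)/def2-SVP, the gas phase, with a barrier measured from the separated molecules. How high, then, is the saddle point on that count? The calculation gives a barrier of 20.1 kcal/mol in electronic energy above the separated molecules at ωB97M-V/def2-TZVP//B3LYP-D3(BJ)/def2-SVP in the gas phase. The blind forecast of 27.0 kcal/mol for the barrier in electronic energy above the separated molecules at ωB97M-V/def2-TZVP//B3LYP-D3(BJ)/def2-SVP in the gas phase lies 6.9 kcal/mol over the calculated value.

Is that bare electronic figure the one to trust? Zero-point energy is the first correction to check, and it brings a barrier of 21.2 kcal/mol in electronic energy with zero-point energy above the separated molecules at ωB97M-V/def2-TZVP//B3LYP-D3(BJ)/def2-SVP in the gas phase. Enthalpy is the next term, and here the saddle point stands at a barrier of 20.7 kcal/mol in enthalpy above the separated molecules at ωB97M-V/def2-TZVP//B3LYP-D3(BJ)/def2-SVP in the gas phase. The free energy of activation is the difference in free energy between the saddle point and the starting point. Taken in those terms, the climb comes out as a barrier of 32.7 kcal/mol in free energy (harmonic, 1 atm) above the separated molecules at ωB97M-V/def2-TZVP//B3LYP-D3(BJ)/def2-SVP in the gas phase. Does the treatment of the low modes matter? With Grimme's treatment the value stands at a barrier of 33.9 kcal/mol in free energy (low modes after Grimme, 1 atm) above the separated molecules at ωB97M-V/def2-TZVP//B3LYP-D3(BJ)/def2-SVP in the gas phase. What of the standard state? For the harmonic treatment the figure is a barrier of 30.8 kcal/mol in free energy (harmonic, 1 M) above the separated molecules at ωB97M-V/def2-TZVP//B3LYP-D3(BJ)/def2-SVP in the gas phase, and for Grimme's it is a barrier of 32.0 kcal/mol in free energy (low modes after Grimme, 1 M) above the separated molecules at ωB97M-V/def2-TZVP//B3LYP-D3(BJ)/def2-SVP in the gas phase.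

Up to here the zero has been the pair of separated molecules. The two partners can also form a complex, and that offers a second zero. What does the saddle point cost from there? The calculation finds a barrier of 25.2 kcal/mol in electronic energy above the complex of the two partners at ωB97M-V/def2-TZVP//B3LYP-D3(BJ)/def2-SVP in the gas phase. Asked again for the free energy, the answer is a barrier of 26.6 kcal/mol in free energy (harmonic, 1 atm) above the complex of the two partners at ωB97M-V/def2-TZVP//B3LYP-D3(BJ)/def2-SVP in the gas phase.

Where does the step lead? The path has a reaction energy of -71.1 kcal/mol in electronic energy between the minima at the two ends of the path at ωB97M-V/def2-TZVP//B3LYP-D3(BJ)/def2-SVP in the gas phase. The step shows a reaction energy of -69.4 kcal/mol in electronic energy between the minima at the two ends of the path at B3LYP-D3(BJ)/def2-SVP in the gas phase. The two sides stand at a reaction energy of -76.2 kcal/mol in electronic energy between the separate, relaxed molecules of the two sides at ωB97M-V/def2-TZVP//B3LYP-D3(BJ)/def2-SVP in the gas phase. The blind forecast of -62.0 kcal/mol for the reaction energy in electronic energy between the separate, relaxed molecules of the two sides at ωB97M-V/def2-TZVP//B3LYP-D3(BJ)/def2-SVP in the gas phase lies 14.2 kcal/mol over the calculated value.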